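The isopropyl member: `C/[CH:5]=[S+:8]/[O-:7].CC(C)C(=O)[CH:2]=[CH2:6]>>CC(C)C(=O)[C@H:2]1[O:7][S:8][C@H:5](C)[CH2:6]1`. The 2-furyl member: `C/[CH:5]=[S+:8]/[O-:7].O=C(c1ccco1)[CH:2]=[CH2:6]>>C[C@H:5]1[S:8][O:7][C@H:2](C(=O)c2ccco2)[CH2:6]1`.

Read from left to right, both reactions drawn here are of one class: each is a 1,3-dipolar cycloaddition of a sulfine (a thiocarbonyl oxide) to an alkene.

The sulfine is one and the same molecule in both reactions: a chain of C5, S8 and O7 with a double bond C5-S8, a formal positive charge on S8, a formal negative charge on O7, and a methyl group and a hydrogen on C5. Its partner in each reaction is a vinyl ketone, in which the terminal carbon C6 is double-bonded to C2 and C2 carries the ketone carbonyl. The new bonds are shared too: C5-C6 forms between the sulfine carbon and the terminal alkene carbon, and O7-C2 forms between the sulfine oxygen and the alkene carbon that bears the carbonyl. As drawn, no bond breaks; C5-S8 and C6-C2 each drop to a single bond, and S8 and O7 end without formal charges. The one group that is changed is the second substituent on the carbonyl carbon: an isopropyl group in the isopropyl member, and in the 2-furyl member a furan ring joined through the ring carbon next to its oxygen. The carbonyl carbon is bonded to C2, so this group stands further off, on no reacting atom and next to none. Each product is a saturated five-membered ring of C2, O7, S8, C5 and C6, with the methyl group on C5 and the ketone on C2.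

All barriers here are electronic energies from one level, B3LYP-D3(BJ)/def2-SVP; two barriers that lie 1.0 kcal/mol or less apart count as too close to call; both media are asked on one set of geometries, optimised in the gas phase; the two barriers have one kind of zero: the separated molecules. The barriers in the gas phase are 2.1 kcal/mol for the isopropyl member and 3.2 kcal/mol for the 2-furyl member; the isopropyl member's is the lower by 1.1 kcal/mol. In a conductor-like polarizable continuum model of acetonitrile, the isopropyl member has a barrier of 5.3 kcal/mol and the 2-furyl member one of 5.5 kcal/mol; with 0.2 kcal/mol between the two, the barriers are too close to call. Going from the gas phase to the conductor-like model of acetonitrile, the barrier of the isopropyl member moves by +3.2 kcal/mol, that of the 2-furyl member by +2.3 kcal/mol; taken as the 2-furyl member's barrier less the isopropyl member's, the gap is +1.1 kcal/mol in the gas phase and +0.2 kcal/mol in the conductor-like model of acetonitrile, a move of 0.9 kcal/mol. Across 436 counted pairs of 356 reactions in this class, the median size of a barrier's move is 2.2 kcal/mol, that of a gap's move 0.7 kcal/mol; 1.1 kcal/mol or less holds for eight of ten gaps; of the 297 pairs whose gap is called in the gas phase, the order is kept in the conductor-like model of acetonitrile by 252, turned round by none and too close to call for 45; the count holds this pair too. With a further pair of the class in view, the gap in the gas phase carries over to the conductor-like model of acetonitrile as it is, within 1.1 kcal/mol in eight cases of ten; a single barrier is another matter: its median move, 2.2 kcal/mol, is at least twice the gap's, 0.7 kcal/mol; these numbers are on the change of medium alone, not on how true the continuum model is. Worked on this pair: a move of 0.9 kcal/mol, within the 1.1 kcal/mol that eight of ten keep; and the order that is called in the gas phase cannot be called in the conductor-like model of acetonitrile.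

How often such an estimate holds was counted on some computed cases of the class; for further cases it may hold less often.

A basis as small as def2-SVP describes oxidised sulfur poorly. The gas-phase barriers are better taken from ωB97M-V/def2-TZVP, which on the same geometries gives 13.7 kcal/mol for the isopropyl member and 14.6 kcal/mol for the 2-furyl member.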